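`C#C/[CH:2]=[CH:5]\[N:8](C)[NH2:3]>>C#C[CH2:2]/[CH:5]=[N+:8](/C)[NH-:3]`

On the way to the transition state, is it the methyl-bearing nitrogen of the hydrazine group whose charge becomes more positive by the largest amount?

As drawn, the reactant is an enyne: a terminal alkyne joined to an alkene whose other end holds a hydrazine unit, made of a methylated nitrogen and an amino group. The product keeps the alkyne, has a methylene carbon beside it and shows a carbon-nitrogen double bond with formal charges on the two nitrogens. C2-H3 forms and N3-H3 breaks.

The IAO charges on the named atoms, at B3LYP-D3(BJ)/def2-SVP, in e, each at the reactant end of the path, at the transition state and at the product end: N3 -0.45, -0.47, -0.53; H3 0.25, 0.21, 0.18; C2 -0.28, -0.36, -0.26; C5 -0.02, -0.03, -0.14; N8 -0.05, 0.10, 0.17.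

N8 is the nitrogen that holds the methyl group, bonded to the alkene carbon C5 on one side and to the amino nitrogen N3 on the other. In the calculation, on the way to the transition state N8 has become more positive by 0.15 e: the largest such shift among the named atoms. N8 sits next to the N3-H3 bond, joined directly to N3, and lies one atom away from C2.

Once more in the order reactant end of the path, transition state, product end, the bonds that change have these Wiberg orders (IAO basis, at B3LYP-D3(BJ)/def2-SVP): C2-H3 0.01, 0.44, 0.90; N3-H3 0.91, 0.46, 0.02; N8-N3 1.02, 1.16, 1.35; C2-C5 1.62, 1.17, 1.02.

Over the bonds that form or break (C2-H3 and N3-H3), and not over those that only change their order, the synchronicity at the transition state comes to 0.97; at 1 all of them would have gone through the same share of their change in bond order.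

H3 starts on the amino nitrogen and ends on the alkene carbon that adjoins the alkyne. The transition state has a single imaginary frequency of 1681i cm-1; the stretching of the two forming and breaking bonds in that mode is shared about evenly: N3-H3 52%, C2-H3 48%.

For the transfer of H3 from the amino group to the carbon chain, the calculation gives a barrier in electronic energy above the minimum at the reactant end of the path at ωB97M-V/def2-TZVP//B3LYP-D3(BJ)/def2-SVP in the gas phase that comes to 44.2 kcal/mol.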